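I start with the drawing: `C[C@@H:8]1[N:3]=[N:2][CH2:6][CH:1]=[C:5]1C1CC1>>C/[CH:8]=[C:5](/C1CC1)[CH:1]=[CH2:6].[N:3]#[N:2]`. On the left I see what sits where. The main ring holds six atoms. C8 carries a methyl group and a hydrogen. C5 stands next to C8 and carries the cyclopropyl group. C1 carries one hydrogen and is double-bonded to C5. C6 is a plain methylene end with no group on it. N2 and N3 lie between C6 and C8, joined to each other by a double bond. On the right stand a diene and dinitrogen.

Now the bookkeeping. C8-N3 breaks. C6-N2 breaks. So both ring bonds to nitrogen are lost and the ring opens. N2 and N3 leave as one molecule, and N2-N3 goes from a double bond to a triple bond. C8-C5 rises to a double bond. C1-C6 rises to a double bond. C5-C1 drops to a single bond. The carbons left behind form a chain of four: C8, C5, C1, C6. C8 keeps its methyl group and C5 keeps its cyclopropyl group. The step drawn here, read from left to right, is a retro-Diels-Alder loss of dinitrogen from a 3,6-dihydropyridazine to a diene.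

What would one expect from these structures alone? I take the forecaster's reasoning first. The forecaster reasoned that forming dinitrogen and a conjugated diene should release a great deal of energy. It concluded that the transition state should therefore be early. The forecaster judged the two breaking bonds to be unequal. It reasoned that character developing at C8 should spread over C8, C5 and C1, with help from the methyl group and the cyclopropyl group, but it was probably mistaken about the cyclopropyl group, which sits on the middle carbon of that allyl unit, where it can help little. The forecaster held that C6 would get no substituent help, probably also a mistake, since character developing at C6 can spread to C5, which carries the cyclopropyl group. The forecaster expected C8-N3 to stretch before C6-N2. The forecaster inferred that no intermediate would be needed, and that the path should run in one stage on a single saddle. The forecaster argued that loss of dinitrogen here should be easy because the triple bond would already be partly present in the reactant. From its earlier premise about substituent help, it reasoned that the methyl group and the cyclopropyl group should lower the cost of stretching at C8. The forecaster concluded with one figure for the barrier.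

Now I follow the path from the reactant end. I fix the terms before any number. Energies are given in electronic energy at B3LYP-D3(BJ)/def2-SVP in the gas phase, unless something else is named, and a barrier is counted from the minimum at the reactant end of the path. The charges are IAO charges and the bond orders are of Wiberg's kind, in the IAO basis.

I watch the two bonds that break, C8-N3 and C6-N2. I stop once on the climb. At 25% of the stretch of the path in which the bonds change the electronic energy at B3LYP-D3(BJ)/def2-SVP in the gas phase is 12.9 kcal/mol above the minimum at the reactant end of the path, with C8-N3 at 1.79 Å (bond order 0.66), C6-N2 at 1.81 Å (0.65).

Where does the transition state lie? The transition state lies at 32% of the stretch of the path in which the bonds change. How high is that saddle? The climb comes out as a barrier in electronic energy above the minimum at the reactant end of the path at B3LYP-D3(BJ)/def2-SVP in the gas phase that comes to 13.6 kcal/mol. Beside it stands a barrier in electronic energy above the minimum at the reactant end of the path at ωB97M-V/def2-TZVP//B3LYP-D3(BJ)/def2-SVP in the gas phase that comes to 17.5 kcal/mol. The height, then: the blind forecast of 28.0 kcal/mol for the barrier in electronic energy above the minimum at the reactant end of the path at B3LYP-D3(BJ)/def2-SVP in the gas phase came out 14.4 kcal/mol too high.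

The position of the saddle comes next. The blind forecast that the transition state would be early does not hold: judged by how far the bond changes have come, the transition state is central.

Do the two carbon-nitrogen bonds change one after the other, or do they go as a pair? At the transition state, C6-N2 and C8-N3 are about equally far along. I check each bond's midpoint of change. C8-N3 is half changed at 38% of the stretch of the path in which the bonds change, and C6-N2 is half changed at 36% of that stretch. On sequence, the blind forecast that C8-N3 would change before C6-N2 along the path does not hold: along the path C6-N2 and C8-N3 change together.

I commit to one stop behind the saddle, and I look at the same two bonds there. At 76% of the stretch of the path in which the bonds change the electronic energy at B3LYP-D3(BJ)/def2-SVP in the gas phase is 5.7 kcal/mol below the minimum at the reactant end of the path, with C8-N3 at 2.30 Å (bond order 0.12), C6-N2 at 2.33 Å (0.11). The point at 76% of that stretch is not the path's end: its energy stands 23.3 kcal/mol above the minimum at the product end of the path. The calculation gives a reaction energy of -29.0 kcal/mol in electronic energy between the minima at the two ends of the path at B3LYP-D3(BJ)/def2-SVP in the gas phase. The blind forecast that the path would run in one stage holds: the path has a single stage.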